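The two molecules, as drawn, are an organic azide whose substituted nitrogen bears a cyanomethyl group, and an alkene that joins a carbon with two methyl groups to a methylene end: `N#CC[N:4]=[N+:8]=[N-:2].C[C:3](C)=[CH2:5]>>C[C:3]1(C)[N:4](CC#N)[N:8]=[N:2][CH2:5]1`. The product drawing shows a five-membered ring. Two bonds form, N4-C3 and N2-C5. In the computed path, where the path begins, the two partners lie side by side in one complex.

Bond by bond, the Wiberg order (IAO basis, at B3LYP-D3(BJ)/def2-SVP) at the reactant end of the path, then at the transition state, then at the product end: N4-C3 0.00, 0.26, 0.93; N2-C5 0.00, 0.38, 1.00; N4-N8 1.50, 1.39, 1.13; C3-C5 1.91, 1.52, 0.97; N8-N2 2.34, 2.09, 1.82.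

N4-C3 joins the substituted nitrogen of the azide to the dimethyl-bearing carbon of the alkene, and N2-C5 joins the terminal nitrogen to the methylene end; between these two new bonds, none of the bonds that form or break is clearly ahead at the transition state: each has gone through 28% to 38% of its change in bond order. N2-C5 makes up 63% of the stretching of the two forming bonds in the transition state's imaginary mode (362i cm-1): the largest share.

In e, and once more in the order reactant end of the path, transition state, product end, the labelled atoms bear these IAO charges, at B3LYP-D3(BJ)/def2-SVP: N4 -0.29, -0.25, -0.12; N8 0.34, 0.18, -0.03; N2 -0.14, -0.14, -0.18; C3 0.04, 0.09, 0.12; C5 -0.33, -0.30, -0.17.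

N8 is the central nitrogen of the azide, drawn with a formal positive charge in the reactant and with none in the ring, and it is bonded to N4 on one side and to N2 on the other. In the calculation, on the way to the transition state N8 has become more negative by 0.16 e: the largest such shift among the labelled atoms. The larger part of the shift in charge on the labelled atoms takes place after the transition state. The Wiberg orders of an atom's own changing bonds, summed at the reactant end of the path, then at the transition state, then at the product end: N8 (N4-N8 and N8-N2): 3.84, 3.48, 2.95, with a value at the transition state that is neither its lowest nor its highest by as much as 0.10.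

For the closure of the ring at N4-C3 and N2-C5, the calculation gives a barrier in electronic energy above the separated molecules at ωB97M-V/def2-TZVP//B3LYP-D3(BJ)/def2-SVP in the gas phase that comes to 18.9 kcal/mol.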